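Take the bonds that have to change in `N#C[C:5]1(C#N)[CH2:9][N:6]1c1ccoc1>>N#C[C-:5](C#N)[N+:6](c1ccoc1)=[CH2:9]`: C5-C9 breaks, and N6-C9 rises to a double bond. Those two are the whole list, so keep them in front of you. As drawn, from left to right, this step is a ring opening of an aziridine to an azomethine ylide.

Now read the left side with me. You have a ring of three atoms: C5, C9 and N6. C5 carries two cyano groups, C9 is a methylene carbon with its two hydrogens, and N6 carries a furan ring, attached through a ring carbon. Every bond of the three-membered ring is drawn single, and no atom on this side carries a formal charge.

Turn to the right side. What is gone? The three-membered ring. C5 still carries both cyano groups and now has a formal negative charge. N6 has a formal positive charge, still holds the furan ring, and stays bonded to C5. C9 has become a methylene end, doubly bonded to N6, and the atoms now run as a chain: C5, N6, C9. The furan ring and the two cyano groups are drawn the same on both sides.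

Energies and bond orders cannot be read off a drawing, so from here on we take them from the calculation. Two conventions apply to all of it. Barriers are counted from the minimum at the reactant end of the path; unless something else is named they are given in electronic energy, in the gas phase, at B3LYP-D3(BJ)/def2-SVP. Likewise, the charges are IAO charges and the bond orders are of Wiberg's kind, in the IAO basis.

Keep your eye on C5-C9 as we walk from the reactant end of the path. At 6% of the stretch of the path in which the bonds change the electronic energy at B3LYP-D3(BJ)/def2-SVP in the gas phase is 9.1 kcal/mol above the minimum at the reactant end of the path, with C5-C9 at 1.61 Å (bond order 0.86).

Where does the transition state lie? The transition state comes at 64% of the stretch of the path in which the bonds change. Judged by how far the bond changes have come, the transition state is central, and the path runs in one stage.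

How high is the climb to that saddle point? In the calculation you find a barrier in electronic energy above the minimum at the reactant end of the path at B3LYP-D3(BJ)/def2-SVP in the gas phase that comes to 24.8 kcal/mol. Right beside it stands a barrier in electronic energy above the minimum at the reactant end of the path at ωB97M-V/def2-TZVP//B3LYP-D3(BJ)/def2-SVP in the gas phase that comes to 32.7 kcal/mol.

What do C5 and C9 look like at the transition state? At 64% of the stretch of the path in which the bonds change the electronic energy at B3LYP-D3(BJ)/def2-SVP in the gas phase is 24.8 kcal/mol above the minimum at the reactant end of the path, with C5-C9 at 2.01 Å (bond order 0.51).

At 64% of that stretch the path is not yet at its end: the energy there lies 27.1 kcal/mol above the minimum at the product end of the path. The calculation gives a reaction energy in electronic energy between the minima at the two ends of the path at B3LYP-D3(BJ)/def2-SVP in the gas phase that comes to -2.3 kcal/mol. This step's reaction energy is better taken from ωB97M-V/def2-TZVP, which on the same geometries gives +6.3 kcal/mol. In electronic energy the step is therefore uphill, not downhill.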